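Start with the groups on the reacting atoms, as drawn: `C/[CH:2]=[CH:4]/[CH2:8][O:7]/[CH:1]=[CH:9]\OC(F)(F)F>>C[C@H:2]([CH:4]=[CH2:8])[C@@H:9](OC(F)(F)F)[CH:1]=[O:7]`. What sits where? C2 carries a methyl group and is doubly bonded to C4. C9 carries a trifluoromethoxy group and is doubly bonded to C1. Between those two double bonds you find C8, a methylene carbon, and O7, the ether oxygen. You can read a chain of six atoms: C2, C4, C8, O7, C1, C9. The two ends of that chain, C2 and C9, are the atoms with the substituents on them.

Now read the right-hand side. What has changed? C2 and C9 are joined, and O7 is no longer bonded to C8. You can say it by label: C9-C2 forms and O7-C8 breaks. The double bonds have moved as well. C1-O7 rises to a double bond, and C1 is now an aldehyde carbon. C8-C4 rises to a double bond, and C2 now carries a vinyl group. C9-C1 drops to a single bond, and C4-C2 drops to a single bond. All six changes belong to the same step. At the saddle point the reacting atoms form a ring of six atoms, a chair.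

Can you find the stereocentres in the product? C2 bears a hydrogen, the methyl group, the vinyl group and C9. C9 bears a hydrogen, the trifluoromethoxy group, the aldehyde carbon and C2. You are looking at two stereocentres side by side.

Energies are electronic, at B3LYP-D3(BJ)/def2-SVP; the barrier is counted from the minimum at the reactant end of the path; each number in a solvent rests on single points at the gas-phase geometries and is set against the gas phase; 0.5 kcal/mol or less counts as about the same. The calculation finds a barrier of 24.4 kcal/mol in the gas phase. The new bond C9-C2 joins the carbon bearing the trifluoromethoxy group to the carbon bearing the methyl group. With the conductor-like model, acetonitrile lowers the barrier by 1.2 kcal/mol; toluene lowers it by 0.6 kcal/mol. O7 starts as an ether oxygen between C1 and C8 and ends as the aldehyde oxygen on C1. With SMD, acetonitrile lowers the barrier by 1.0 kcal/mol; toluene lowers it by 0.4 kcal/mol: the second counts as about the same as in the gas phase. Which of the two continuum models is used, the conductor-like one or SMD, moves the barrier by no more than 0.5 kcal/mol for either solvent. Charges are IAO charges. The labelled atoms are C1, C2, C4, O7, C8 and C9 as drawn: C9-C2 forms, O7-C8 breaks, C1-O7 and C8-C4 each rise to a double bond, and C9-C1 and C4-C2 each drop to a single bond. At the transition state the labelled atoms bear 0.23 e more charge, signs aside, than at the reactant end of the path. Of every 100 steps computed alike whose labelled atoms bear over 0.10 e more charge, signs aside, at the transition state, acetonitrile in the conductor-like model lowers the barrier in 64, leaves it about the same in 20 and raises it in 16: this step is one of the 64 with the lower barrier; in SMD acetonitrile lowers this step's barrier.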